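Right, look at the two structures, and leave energies aside for the moment. The open chain `C/[CH:1]=[CH:9]/[CH:8]=[CH:7]/CO` carries a methyl group on C1 and a hydroxymethyl group on C7. C9 and C8 lie between those two carbons, so you have two carbon-carbon double bonds, C1-C9 and C8-C7, joined through C9-C8. The partner `C/[CH:4]=[CH:3]/[N+](=O)[O-]` has a methyl group on C4, a nitro group on C3 and one carbon-carbon double bond between them.

Which bonds change? Compare both with the product `C[C@@H:1]1[CH:9]=[CH:8][C@H:7](CO)[C@@H:4](C)[C@@H:3]1[N+](=O)[O-]`. C1 is now joined to C3 and C7 to C4, so a six-membered ring closes. Two new bonds form, C1-C3 and C7-C4. C9-C8 rises to a double bond, while C1-C9, C8-C7 and C3-C4 each drop to a single bond. Both methyl groups, the nitro group and the hydroxymethyl group all end up as ring substituents, on four neighbouring ring atoms.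

At the saddle point the reacting atoms form a ring of six atoms, and the arrangement is endo. The saddle point and the minima on both sides were optimised at B3LYP-D3(BJ)/def2-SVP, and every other level here is a single point on those geometries. So what is open? How high is the barrier at this saddle point? How far does that number differ from level to level? And how far does the reaction energy differ?

Energies are given in electronic energy at B3LYP-D3(BJ)/def2-SVP in the gas phase, unless something else is named, and a barrier is counted from the separated molecules. Take the shifts one level at a time, and the barriers themselves come behind them. In the calculation, set against B3LYP-D3(BJ)/def2-SVP, B3LYP/6-31G(d)//B3LYP-D3(BJ)/def2-SVP raises the barrier, counted from the separated molecules, by 14.2 kcal/mol, both in electronic energy in the gas phase. On the same geometries, set against B3LYP-D3(BJ)/def2-SVP, M06-2X/def2-TZVP//B3LYP-D3(BJ)/def2-SVP raises the barrier, counted from the separated molecules, by 6.5 kcal/mol, both in electronic energy in the gas phase. A third functional enters now. Set against B3LYP-D3(BJ)/def2-SVP, PBE0-D3(BJ)/def2-SVP//B3LYP-D3(BJ)/def2-SVP lowers the barrier, counted from the separated molecules, by 1.3 kcal/mol, both in electronic energy in the gas phase. With the other basis set on that same functional, set against B3LYP-D3(BJ)/def2-SVP, PBE0-D3(BJ)/def2-TZVP//B3LYP-D3(BJ)/def2-SVP raises the barrier, counted from the separated molecules, by 3.3 kcal/mol, both in electronic energy in the gas phase. That leaves one level. Here, set against B3LYP-D3(BJ)/def2-SVP, ωB97X-D/def2-TZVP//B3LYP-D3(BJ)/def2-SVP raises the barrier, counted from the separated molecules, by 9.8 kcal/mol, both in electronic energy in the gas phase.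

So how high is the barrier itself? With the saddle point and the minima on both sides kept as optimised at B3LYP-D3(BJ)/def2-SVP, the barrier in electronic energy above the separated molecules in the gas phase comes to 8.3 kcal/mol at B3LYP-D3(BJ)/def2-SVP, 22.5 kcal/mol at B3LYP/6-31G(d), 14.8 kcal/mol at M06-2X/def2-TZVP, 7.0 kcal/mol at PBE0-D3(BJ)/def2-SVP, 11.6 kcal/mol at PBE0-D3(BJ)/def2-TZVP and 18.0 kcal/mol at ωB97X-D/def2-TZVP.

Now the two sides of the reaction, level by level in the same order. The calculation gives a -44.1 kcal/mol reaction energy in electronic energy between the separate, relaxed molecules of the two sides at B3LYP-D3(BJ)/def2-SVP in the gas phase. Next to it stands a -30.8 kcal/mol reaction energy in electronic energy between the separate, relaxed molecules of the two sides at B3LYP/6-31G(d)//B3LYP-D3(BJ)/def2-SVP in the gas phase. After that comes a -43.7 kcal/mol reaction energy in electronic energy between the separate, relaxed molecules of the two sides at M06-2X/def2-TZVP//B3LYP-D3(BJ)/def2-SVP in the gas phase. Then you have a -53.2 kcal/mol reaction energy in electronic energy between the separate, relaxed molecules of the two sides at PBE0-D3(BJ)/def2-SVP//B3LYP-D3(BJ)/def2-SVP in the gas phase. Beside it stands a -46.0 kcal/mol reaction energy in electronic energy between the separate, relaxed molecules of the two sides at PBE0-D3(BJ)/def2-TZVP//B3LYP-D3(BJ)/def2-SVP in the gas phase. The list closes with a -44.2 kcal/mol reaction energy in electronic energy between the separate, relaxed molecules of the two sides at ωB97X-D/def2-TZVP//B3LYP-D3(BJ)/def2-SVP in the gas phase.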